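`C[C:8]#[N+:6][O-:5].C/[N:3]=[CH:7]/CC(F)(F)F`

The ring of reacting atoms at the saddle point has five members, C8, N6, O5, C7 and N3, and they come from the reaction `C[C:8]#[N+:6][O-:5].C/[N:3]=[CH:7]/CC(F)(F)F>>C[C:8]1=[N:6][O:5][C@@H:7](CC(F)(F)F)[N:3]1C`. As drawn, from left to right, this step is a 1,3-dipolar cycloaddition of a nitrile oxide to an imine. The nitrile oxide `C[C:8]#[N+:6][O-:5]` offers three of these atoms in a row: C8, which bears a methyl group and is triply bonded to N6; N6, with a positive formal charge; and O5, with a negative formal charge. The imine `C/[N:3]=[CH:7]/CC(F)(F)F` offers the other two: N3, which bears a methyl group and is doubly bonded to C7, and C7, which bears a hydrogen and a trifluoroethyl group. Two bonds form, C8-N3 and O5-C7. C8-N6 drops to a double bond, and N3-C7 drops to a single bond. The product `C[C:8]1=[N:6][O:5][C@@H:7](CC(F)(F)F)[N:3]1C` is a neutral five-membered ring: C7 is a stereocentre bearing O5, N3, its hydrogen and the trifluoroethyl group, N3 now bears three carbons, and C8 bears N3 beside its methyl group and N6. B3LYP-D3(BJ)/def2-SVP, gas phase, for energies, geometries and harmonic frequencies alike; in this class two molecules meet at the saddle point, and both barriers count from the separated molecules. To the electronic barrier is added the change in zero-point energy, the energy that a molecule's vibrations keep even at absolute zero. With zero-point energy the barrier of this step reads 8.2 kcal/mol, in electronic energy 7.4 kcal/mol: they differ by the correction, +0.8 kcal/mol. 72 steps of the class are counted: their median correction is +0.8 kcal/mol, and four of five run from +0.5 kcal/mol to +1.4 kcal/mol; this step's correction lies inside that range. Adding 0.8 kcal/mol to the electronic barrier of each of these steps gave the one with zero-point energy to within 0.6 kcal/mol in at least four cases in five: the margin to keep. Applied here the rule yields 8.2 kcal/mol, the calculation 8.2 kcal/mol; that leaves 0.0 kcal/mol, which is inside the margin.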